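`COC(=O)[CH:8]=[N+:2]=[N-:6].COB(OC)[C:4]#[CH:7]`

On seeing the structures, the forecaster pictured a single closure in which the three-atom diazo unit, C8 through N2 to N6, would add across the two carbons of the triple bond. The drawn structures fix the outline. C8-C7 forms and N6-C4 forms, and the product holds a five-membered ring with two nitrogen atoms. In that ring the boron group stands on C4 and the ester group on C8. For the names used below, partner A is `COC(=O)[CH:8]=[N+:2]=[N-:6]`, which bears N2, N6 and C8, and partner B is `[CH:7]#[C:4]B(OC)OC`, which bears C4 and C7.

The forecaster reasoned that C8 would be the nucleophilic end of the diazo unit, and it thought the ester group would weaken that character while leaving it in place. N6 was thought to be the electrophilic end. The forecaster argued that the boron group, with its empty orbital, would pull electron density toward C4, and that C7 would therefore be the better partner for C8. From this the forecaster inferred that the carbon-carbon contact should be the shorter of the two at the saddle point, and that the carbon-nitrogen contact should remain the longer one. On the height of the barrier, the forecaster judged that the ester group should reduce the donor ability of the diazo unit, and it assumed that the pull of the boron group would compensate. It reasoned further that the linear alkyne would need only a small distortion, so the climb was expected to stay below that of an alkyne lacking such a group. Since both molecules would have to reorganise only slightly while the new bonds stayed long, the forecaster concluded that the saddle point should lie early on the path.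

The geometry comes before the energies. At the saddle point the reacting atoms form a ring of five atoms, and the optimised structure has C8-C7 at 2.06 Å at the transition state. On this carbon-carbon distance, the forecast of 2.25 Å for C8-C7 is 0.19 Å longer than the calculated value. The second contact of the ring joins nitrogen to the boron-bearing carbon, and here the calculation finds N6-C4 at 2.42 Å. The forecast of 2.60 Å for N6-C4 is 0.18 Å longer than the calculated value. For reference, the finished ring shows C8-C7 at 1.49 Å at the product end of the path and N6-C4 at 1.44 Å.

How far the electrons have moved is a separate question from the distances, and it needs a definition: by bond order is meant the Wiberg bond order in the IAO basis, by charge the IAO charge, at B3LYP-D3(BJ)/def2-SVP. Among the two contacts, the bond order of C8-C7 at the transition state, 0.40, is larger than that of N6-C4, 0.24. Set against the values of the product, C8-C7 has covered 39% of the way to its product bond order at the transition state, while N6-C4 has covered 22% of the way to its product bond order. The bonds that were already present have their own values at the same point: the saddle point carries a bond order of 2.47 for C7-C4 and a bond order of 2.33 for N2-N6. Between the two molecules, partner A has given up 0.11 e of charge at the transition state. The combined measure of the new bonds is that on average the two forming bonds stand at 31% of their change in bond order at the transition state. As to the position of the saddle point on the path, the blind forecast that the transition state would be early holds: the transition state is early.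

What remains is the energy, and its convention is stated once: barriers are counted from the complex of the two partners; unless something else is named they are given in free energy (low modes after Grimme, 1 M), in the gas phase, at B3LYP-D3(BJ)/def2-TZVP//B3LYP-D3(BJ)/def2-SVP. The ring closure is computed with a -25.1 kcal/mol reaction energy in free energy (low modes after Grimme, 1 M) between the minima at the two ends of the path at B3LYP-D3(BJ)/def2-TZVP//B3LYP-D3(BJ)/def2-SVP in the gas phase. The height of the climb was evaluated with several functionals and basis sets. Keeping the structures of the saddle point and of the minima on both sides as B3LYP-D3(BJ)/def2-SVP gave them, the barrier in free energy (low modes after Grimme, 1 M) above the complex of the two partners in the gas phase is 20.3 kcal/mol at B3LYP-D3(BJ)/def2-SVP, 22.1 kcal/mol at M06-2X/6-31G(d), 24.1 kcal/mol at M06-2X/def2-TZVP, 23.1 kcal/mol at ωB97X-D/6-311+G(d,p) and 21.0 kcal/mol at B3LYP-D3(BJ)/def2-TZVP. Against the last value of that series, the blind forecast of 20.0 kcal/mol for the barrier in free energy (low modes after Grimme, 1 M) above the complex of the two partners at B3LYP-D3(BJ)/def2-TZVP//B3LYP-D3(BJ)/def2-SVP in the gas phase lies 1.0 kcal/mol under the calculated value and counts as a hit. For steps of this kind the more reliable ωB97M-V/def2-TZVP puts the reaction energy about 8 kcal/mol lower than B3LYP-D3(BJ)/def2-TZVP does, which would make it about -33 kcal/mol in free energy for this step.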